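Groups on the reacting atoms first, as drawn: `C/[C:5](=[N:3]\C1CC1)[N-:7][N+:2]#[C:4]c1ccccc1Cl>>C[c:5]1[n:3](C2CC2)[c:4](-c2ccccc2Cl)[n:2][n:7]1`.

The step drawn here, read from left to right, is a ring closure of an N-imidoyl nitrile imine to a 4H-1,2,4-triazole.

C4 carries a chlorophenyl group, with the chlorine on the ring carbon next to the one bonded to C4. C5 carries a methyl group, and N3 carries a cyclopropyl group. Those three atoms belong to one open chain: C4 is triple-bonded to N2, N2 is singly bonded to N7, N7 is singly bonded to C5, and C5 is double-bonded to N3. N2 has a formal plus charge and N7 a formal minus charge, so the molecule is neutral overall. C4 and N3 are the two ends of that chain of five atoms.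

C4-N3 forms between them, and it is the one new bond of the step. In the same step, C4-N2 drops from a triple to a double bond, C5-N3 drops to a single bond and N7-C5 rises to a double bond. The product is a five-membered ring of three nitrogens and two carbons, and it carries neither formal charge. N3 now bears three single bonds, to C4, C5 and the cyclopropyl group, and C4 is bonded to N3, N2 and the chlorophenyl group.

The geometries come from B3LYP-D3(BJ)/def2-SVP; the barriers, electronic energies in the gas phase, count from the reactant at its lowest located minimum. From B3LYP-D3(BJ)/def2-SVP to ωB97M-V/def2-TZVP this step's barrier goes from 5.9 kcal/mol to 4.8 kcal/mol: by -1.1 kcal/mol. The median move among 65 steps of its class computed alike is -1.1 kcal/mol; between -1.8 kcal/mol and -0.8 kcal/mol fall eight of ten moves: this step lies inside that span. For a next step of this class computed alike, add the class's median to its barrier at B3LYP-D3(BJ)/def2-SVP and allow 0.7 kcal/mol either way for the barrier at ωB97M-V/def2-TZVP: in eight of ten cases or more a counted step stayed within the allowance. Left as they are, this step's two barriers are 1.1 kcal/mol apart; adding the median gives 4.8 kcal/mol and leaves 0.0 kcal/mol: within the allowance. This step does not belong to the 65 steps counted.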